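`C[C:10](=[O:1])[CH:8]=[C:9]=[O:5].CC[C:3]#[CH:6]>>CC[c:3]1[c:9](=[O:5])[cH:8][c:10](C)[o:1][cH:6]1`

`C[C:10](=[O:1])[CH:8]=[C:9]=[O:5].FC(F)(F)[C:3]#[CH:6]>>C[c:10]1[o:1][cH:6][c:3](C(F)(F)F)[c:9](=[O:5])[cH:8]1`

The pair shown is made of two reactions of a single class: from left to right as drawn, a [4+2] cycloaddition of an alpha-oxoketene with an alkyne to a 4H-pyran-4-one each time.

In the ethyl member and the trifluoromethyl member alike, the left-hand side holds the same alpha-oxoketene: C10 carries a methyl group and a double bond to O1, C10 is joined to C8, and C8 is joined by a double bond to C9, which carries O5. The other molecule on each left-hand side is an alkyne with the triple bond C6-C3, a hydrogen on C6 and the varied group on C3. Each right-hand side holds one molecule, a six-membered ring of O1, C6, C3, C9, C8 and C10. Two bonds are new on the right-hand side: O1-C6 forms and C9-C3 forms, and these close the ring. No bond between two atoms is gone. O1-C10 drops to a single bond, C8-C9 drops to a single bond, and C10-C8 rises to a double bond. C6-C3 is a double bond in the ring. The changed group is the one on C3: an ethyl group in the ethyl member, a trifluoromethyl group in the trifluoromethyl member. On both sides it stands directly on C3, an atom whose bonds change; on the right-hand side C3 is the ring atom bonded to C9 and C6.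

What is compared throughout is the electronic reaction energy in the gas phase; reactants and products keep the structures optimised at B3LYP-D3(BJ)/def2-SVP, at whichever level their energy is computed; which member has the lower, that is the more negative, reaction energy is said only for differences above 1.0 kcal/mol; one definition serves both members: right-hand side less left-hand side, taken between the separate, relaxed molecules of the two sides. At B3LYP-D3(BJ)/def2-SVP the ethyl member shows a reaction energy of -63.9 kcal/mol, the trifluoromethyl member one of -68.6 kcal/mol; the difference comes to 4.7 kcal/mol, and the lower value belongs to the trifluoromethyl member. At B3LYP-D3(BJ)/def2-TZVP the reaction energy of the ethyl member is -55.4 kcal/mol and that of the trifluoromethyl member -59.5 kcal/mol; the difference comes to 4.1 kcal/mol, and the lower value belongs to the trifluoromethyl member. The difference, the trifluoromethyl member's reaction energy less the ethyl member's, is itself a reaction energy: that of a formal exchange, the trifluoromethyl member's reaction run forwards and the ethyl member's run backwards. The step from B3LYP-D3(BJ)/def2-SVP to B3LYP-D3(BJ)/def2-TZVP changes the reaction energy of the ethyl member by +8.5 kcal/mol and that of the trifluoromethyl member by +9.1 kcal/mol; with its sign, the difference is -4.7 kcal/mol before and -4.1 kcal/mol after the change, 0.6 kcal/mol apart. The count for this class covers 333 pairs built from 229 reactions: the median sizes are 7.8 kcal/mol for the shift of a reaction energy and 0.3 kcal/mol for the change of a difference; in eight pairs out of ten the change stays at 0.7 kcal/mol or less; of 217 pairs with a lower member at B3LYP-D3(BJ)/def2-SVP, that member is still the lower at B3LYP-D3(BJ)/def2-TZVP in 210, the other one in none, and the call is too close in 7; that count includes this pair. On a further pair from this class, the difference at B3LYP-D3(BJ)/def2-SVP serves as the estimate at B3LYP-D3(BJ)/def2-TZVP, to within 0.7 kcal/mol eight times out of ten; in 210 of the 217 ranked pairs the lower member stays the same; the 0.3 kcal/mol of a difference compares with 7.8 kcal/mol for a reaction energy on its own: at least double; the 0.7 kcal/mol reflects how the differences scatter, not how accurate either level is. This pair's own difference changes by 0.6 kcal/mol between the two settings, within the rule's 0.7 kcal/mol; the trifluoromethyl member stays the lower member, at B3LYP-D3(BJ)/def2-SVP and at B3LYP-D3(BJ)/def2-TZVP.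

How often such an estimate holds was counted on some computed cases of the class; for further cases it may hold less often.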